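`CO[C:4]#[CH:1].N#CCO[BH:9]OCC#N`

The terminal alkyne carbon C1 carries one hydrogen, its neighbour C4 carries a methoxy group through oxygen, and the boron atom B9 carries H9 and two cyanomethoxy groups, each bound through oxygen: `CO[C:4]#[CH:1].N#CCO[BH:9]OCC#N>>CO/[CH:4]=[CH:1]/[B:9](OCC#N)OCC#N`. The step drawn here, read from left to right, is a hydroboration of an alkyne by a free monomeric borane, boron and hydrogen adding to one side over four centres. Each cyanomethoxy group places a methylene carbon between its oxygen and its cyano group. The two ends of the alkyne are unlike: C1 bears no oxygen, and C4 bears the methoxy oxygen. Two bonds form in the same step, C1-B9 at the end without oxygen and C4-H9 at the end with it, and one breaks, B9-H9. The C1-C4 triple bond drops to a double bond. The product is an alkene with one hydrogen on each of C1 and C4, and its boron atom has a carbon in place of hydrogen beside its two oxygens. The methoxy group and B9 are drawn trans across C1-C4. On geometries from B3LYP-D3(BJ)/def2-SVP throughout: electronic energies in the gas phase, with barriers from the separated molecules. This step's barrier reads 18.2 kcal/mol at B3LYP/def2-SVP and 10.8 kcal/mol at B3LYP-D3(BJ)/def2-SVP, a move by -7.4 kcal/mol. Its class, 67 steps computed alike, has a median of -6.1 kcal/mol for that change, with eight of ten from -8.1 kcal/mol to -5.0 kcal/mol: this step lies inside that span. Take the barrier at B3LYP/def2-SVP of a next step computed alike and add the median of its class; the barrier at B3LYP-D3(BJ)/def2-SVP should lie within 2.0 kcal/mol of that: eight of ten or more of the counted steps lay inside. With nothing added this step's barriers at B3LYP/def2-SVP and at B3LYP-D3(BJ)/def2-SVP lie 7.4 kcal/mol apart; the class's median added gives a sum of 12.1 kcal/mol, 1.3 kcal/mol away: within the allowance. This step is one of the 67 steps counted.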